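The ring in which the bonds change runs through six atoms of this reaction: `CC(=O)OC[N+:4]([B-:5](F)(F)[CH2:7][CH:6]=[CH2:1])=[CH2:9]>>CC(=O)OC[N:4]([B:5](F)F)[CH2:9][CH2:1][CH:6]=[CH2:7]`. The step drawn here, read from left to right, is a transfer of the allyl group from boron to the imine carbon within the adduct of an allylborane with an imine, over a ring of six, giving an aminoborane.

What stands on the left? One molecule with formal charges on two neighbouring atoms, plus on N4 and minus on B5. N4 carries a double bond to C9. B5 holds the allyl group through C7, and the double bond of that group lies between C6 and C1, at the end opposite boron. Closing the gap between C1 and C9 completes the ring of C1, C6, C7, B5, N4 and C9.

What stands on the right? Again one molecule, now with no formal charge on any atom. Boron has three neighbours, and the carbon chain hangs from nitrogen in the order C9, C1, C6, C7, with its double bond at the open end.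

Which bonds are new, and which are gone? C1-C9 is the new bond, and C7-B5 is lost. C1-C6 drops to a single bond, and so does N4-C9. C6-C7 rises to a double bond.

What sits at the reacting atoms? B5 bears two fluorine atoms, and N4 bears an acetoxymethyl group. C1, C7 and C9 are methylene carbons with no substituent, and C6 carries one hydrogen.

The geometries, the harmonic frequencies and the energies all come from one level, B3LYP-D3(BJ)/def2-SVP in the gas phase; the class is one in which one molecule becomes another; both reaction energies are taken between the reactant and the product, each at its lowest located minimum, the reactant side's energy being taken off the product side's; ideal gases, 1 atm for each species, 298.15 K: so the free energies are defined; the entropy term is the step's change of entropy times minus the temperature, and entropy that is lost gives that term a plus sign. For this step the calculation gives a reaction energy of -28.9 kcal/mol in electronic energy and of -27.5 kcal/mol in free energy: its correction is +1.4 kcal/mol. The correction splits into +2.0 kcal/mol from zero-point energy and thermal enthalpy and -0.6 kcal/mol from the entropy term.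

Over 17,607 computed steps of every class in which one molecule becomes another (up to 26 non-hydrogen atoms), the correction has a median of +0.1 kcal/mol, and four in five lie between -1.6 kcal/mol and +3.1 kcal/mol; without a class to go by, the rule by the count of molecules gives the estimate: the electronic reaction energy itself, with a margin of 3.0 kcal/mol. Counting this class alone, 192 steps give a median correction of +1.5 kcal/mol, four in five between +0.5 kcal/mol and +2.6 kcal/mol; the step told here stands inside that range. On a further step of the class the estimate of the reaction energy in free energy is its electronic reaction energy plus 1.5 kcal/mol, with a margin of 1.1 kcal/mol, the greatest distance from the median inside that range; at least four in five of the counted steps lie within it; it is the correction's spread that the margin measures: how accurate the reaction energy is at this level is another matter; a class whose margin is over half of its median (1.1 kcal/mol on 1.5 kcal/mol) settles the correction's sign in four cases of five and leaves its size between +0.5 kcal/mol and +2.6 kcal/mol: the sign carries over, the amount does not.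

This step by the count of molecules: -28.9 kcal/mol unchanged, against -27.5 kcal/mol from the calculation, a gap of 1.4 kcal/mol, inside the count's margin of 3.0 kcal/mol. With the class's median instead, -28.9 kcal/mol plus 1.5 kcal/mol makes -27.4 kcal/mol, 0.1 kcal/mol away from the computed -27.5 kcal/mol, inside the class's margin of 1.1 kcal/mol; on this step the class's rule is the closer of the two.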